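Study note on `[H]/N=[CH:1]\[O:8][N:3](C)C>>[H]/N=[CH:1]\[N+:3](C)(C)[O-:8]`: C1 carries one hydrogen and a double bond to a nitrogen with its own hydrogen, O8 links C1 to N3, and N3 carries two methyl groups.

The bonds that change in this step: a carbon-nitrogen bond forms and a carbon-oxygen bond breaks; the members of its class, steps that start from one molecule, drawn from two public data sets and recomputed here, share this pattern. For the class it counts which bonds change and which of them share an atom, nothing else in the molecule; no member has more than 10 non-hydrogen atoms.

The reactant is a neutral open chain with six non-hydrogen atoms: the nitrogen, C1, O8, N3 and the two methyl carbons. It has no ring and no formal charges. The three reacting atoms stand in a row, C1, O8, N3, with O8 in the middle, which puts C1 and N3 two bonds apart. O8 has two single bonds, one to each neighbour, and N3 has three single bonds, to O8 and to the two methyl carbons. Both bonds that change meet at C1. N3-C1 forms between the two ends of the row. C1-O8 breaks. The product is an isomer of the reactant and an open chain too: the new bond puts N3 directly on C1, N3 now bears C1, O8 and the two methyl groups along with a formal plus charge, and O8, bonded to N3 alone, bears a formal minus charge.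

The geometries come from B3LYP-D3(BJ)/def2-SVP; the barriers, electronic energies in the gas phase, count from the minimum at the reactant end of the path. At M06-2X/def2-TZVP this step's barrier is 40.8 kcal/mol, at ωB97M-V/def2-TZVP 41.6 kcal/mol: a move by +0.8 kcal/mol. That move has a median of -2.3 kcal/mol in its class (120 steps computed alike) and runs from -3.1 kcal/mol to -0.2 kcal/mol in eight of ten: this step lies over the upper end of that span. The barrier at ωB97M-V/def2-TZVP of a next step computed alike is estimated by its barrier at M06-2X/def2-TZVP with the class's median added, give or take 2.1 kcal/mol: it held in eight of ten or more of these steps. With nothing added this step's barriers at M06-2X/def2-TZVP and at ωB97M-V/def2-TZVP lie 0.8 kcal/mol apart; the class's median added gives a sum of 38.5 kcal/mol, 3.1 kcal/mol away: outside the allowance; on this step the median added makes the miss larger, not smaller. This step is one of the 120 steps counted.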